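`CN(C)c1cc[c:1]([C:8](=O)[N:7]=[N+:9]=[N-:4])cc1`

Notes on the acyl azide step, for later. Start at the carbonyl carbon C8, which as drawn has three neighbours: the oxygen of its double bond, the benzene ring through C1, and the azide chain through N7. That chain runs N7, N9, N4, with a positive formal charge on N9 and a negative one on N4. The ring is six-membered, and a dimethylamino group sits para to C1, so that nitrogen belongs to no bond that changes here.

The reaction: `CN(C)c1cc[c:1]([C:8](=O)[N:7]=[N+:9]=[N-:4])cc1>>CN(C)c1cc[c:1]([N:7]=[C:8]=O)cc1.[N:9]#[N:4]`

Read left to right, this is the Curtius rearrangement. On the right, the ring carbon C1 is bonded to N7, and C8 holds only its oxygen and N7, as the central carbon of an isocyanate. N9 and N4 have left as dinitrogen. Now the bookkeeping. The ring leaves C8 and lands on N7, and N7 gives up the two outer nitrogens of the chain. So C1-C8 breaks, C1-N7 forms and N7-N9 breaks: two bonds break, one forms. Two further bonds change as well: C8-N7 rises to a double bond and N9-N4 rises to a triple bond.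

N7 has two neighbours on both sides of the arrow, C8 and N9 on the left, C1 and C8 on the right. C8 goes from three neighbours to two. The formal charges of the azide chain are gone on the right, where both products are drawn neutral. One molecule goes in and two come out, and the calculation treats all of this as one step with one saddle point. How high is that saddle point?

Energies are electronic, at B3LYP-D3(BJ)/def2-SVP; the barrier is counted from the minimum at the reactant end of the path; each number in a solvent rests on single points at the gas-phase geometries and is set against the gas phase; 0.5 kcal/mol or less counts as about the same.

The saddle point in question is the one that takes C1 from C8 to N7.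

The calculation gives a barrier of 41.0 kcal/mol in the gas phase.

In the conductor-like model acetonitrile lowers the barrier by 2.8 kcal/mol and toluene lowers it by 1.5 kcal/mol.

In SMD acetonitrile lowers the barrier by 2.3 kcal/mol and toluene lowers it by 0.9 kcal/mol.

The two continuum models part most for toluene: SMD gives a barrier 0.6 kcal/mol higher than the conductor-like model.

Charges are IAO charges.

The labelled atoms are C1, the ring carbon bearing the acyl group, C8, the carbonyl carbon, N7, the azide nitrogen on C8, N9, the central azide nitrogen, and N4, the terminal one; at them C1-N7 forms, C1-C8 and N7-N9 break, C8-N7 rises to a double bond and N9-N4 rises to a triple bond.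

At the transition state the labelled atoms bear 0.42 e less charge, signs aside, than at the reactant end of the path.

Of every 100 steps computed alike whose labelled atoms bear over 0.10 e less charge, signs aside, at the transition state, acetonitrile in the conductor-like model lowers the barrier in 31, leaves it about the same in 36 and raises it in 33: this step is one of the 31 with the lower barrier; in SMD acetonitrile lowers this step's barrier. On the same geometries the more reliable ωB97M-V/def2-TZVP gives this step a gas-phase barrier of 32.7 kcal/mol.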